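Student: If I quote a barrier for this step, how far does the number depend on the level of theory named with it?

Tutor: Let us begin with the two molecules as drawn. In `C#[C:5][CH2:4][OH:2]` the methylene carbon C4 sits between two groups: on one side the alkyne carbon C5, which carries the terminal triple bond, and on the other the hydroxyl oxygen O2 with its hydrogen H2. In `[H]/[N:8]=[CH:1]\C` the carbon C1 is double-bonded to the nitrogen N8; C1 also bears a methyl group and one hydrogen, and N8 bears one hydrogen.

Now read the products, `[O:2]=[CH2:4]` and `C#[C:5][CH:1](C)[NH2:8]`. The alkynyl group has changed its place. C4-C5 breaks and C5-C1 forms. The hydroxyl hydrogen has changed its place as well: O2-H2 breaks and H2-N8 forms. What is left of the alcohol is formaldehyde, in which C4-O2 rises to a double bond, while in the amine C1-N8 drops to a single bond. Follow the reacting atoms round: C1, N8, H2, O2, C4, C5 and back to C1. At the saddle point these atoms form a ring of six.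

The saddle point and the minima on both sides were optimised at B3LYP-D3(BJ)/def2-SVP in the gas phase. The other two levels are single points on those geometries. Two questions are open. How high is the barrier at each level? And what does each level give for the reaction energy?

A convention comes before any number: energies are given in electronic energy at B3LYP-D3(BJ)/def2-SVP in the gas phase, unless something else is named, and a barrier is counted from the separated molecules.

For the barriers, with the saddle point and the minima on both sides kept as optimised at B3LYP-D3(BJ)/def2-SVP, the barrier in electronic energy above the separated molecules in the gas phase comes to 30.7 kcal/mol at B3LYP-D3(BJ)/def2-SVP, 41.7 kcal/mol at M06-2X/def2-TZVP and 42.5 kcal/mol at ωB97M-V/def2-TZVP.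

Next, the two sides of the equation. The geometry's own level yields a reaction energy in electronic energy between the separate, relaxed molecules of the two sides at B3LYP-D3(BJ)/def2-SVP in the gas phase that comes to -3.6 kcal/mol. The first single point has a reaction energy in electronic energy between the separate, relaxed molecules of the two sides at M06-2X/def2-TZVP//B3LYP-D3(BJ)/def2-SVP in the gas phase that comes to -1.3 kcal/mol. The second single point has a reaction energy in electronic energy between the separate, relaxed molecules of the two sides at ωB97M-V/def2-TZVP//B3LYP-D3(BJ)/def2-SVP in the gas phase that comes to -2.3 kcal/mol.

Now your question proper, the shifts against the geometry's own level, in the same order of levels. For this saddle point, going from B3LYP-D3(BJ)/def2-SVP to M06-2X/def2-TZVP//B3LYP-D3(BJ)/def2-SVP, in electronic energy in the gas phase, raises the barrier, counted from the separated molecules, by 10.9 kcal/mol. Likewise, going from B3LYP-D3(BJ)/def2-SVP to ωB97M-V/def2-TZVP//B3LYP-D3(BJ)/def2-SVP, in electronic energy in the gas phase, raises the barrier, counted from the separated molecules, by 11.8 kcal/mol.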